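`O=[C:7]1[CH2:8][C@@H:9](C2CC2)[CH2:3]1`

C8-C9 and C3-C7 are the two bonds that have to break, and C8-C7 and C9-C3 are the two that rise to a double bond. The ketone `O=C1CC(C2CC2)C1` holds a four-membered ring with a cyclopropyl group on it. In the labelled drawing `O=[C:7]1[CH2:8][C@@H:9](C2CC2)[CH2:3]1`, C7 bears the carbonyl oxygen, C9 bears the cyclopropyl group, and C8 and C3 are the two methylene carbons, each bonded to both C7 and C9. The three-membered ring of the cyclopropyl group stands unchanged on both sides of the arrow. Cut along C8-C9 and C3-C7 and two fragments remain: C7 and C8 make up `[CH2:8]=[C:7]=O`, with the oxygen on C7, and C9 and C3 make up `[CH2:3]=[CH:9]C1CC1`, with the cyclopropyl group on C9.

As drawn, from left to right, this step is a [2+2] cycloreversion of a cyclobutanone to a ketene and an alkene.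

That drawing gives the start and the finish and nothing between them. So what has to be known? Where on the path does the transition state lie, and how high does it stand? Do C8-C9 and C3-C7 change together, or one after the other? What energy separates the two ends of the path? Each of these questions needs a number, and each number needs a definition.

The yardstick for the bonds has to be fixed at the outset. By bond order is meant the Wiberg bond order in the IAO basis. Heights need the same care. What follows is electronic energy at B3LYP-D3(BJ)/def2-SVP in the gas phase wherever nothing else is named, with each barrier counted from the minimum at the reactant end of the path.

The ring bonds to watch are C8-C9 and C3-C7, which lie opposite each other in the ring. What are their lengths and bond orders at the opening point of the stretch, and what energy goes with them? At 3% of the stretch of the path in which the bonds change the electronic energy at B3LYP-D3(BJ)/def2-SVP in the gas phase is 17.3 kcal/mol above the minimum at the reactant end of the path, with C8-C9 at 1.77 Å (bond order 0.88), C3-C7 at 1.53 Å (0.95).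

Keep both the length and the bond order of each bond in view, and move on to the middle of the stretch. What has become of C8-C9 there, and what of C3-C7? At 50% of that stretch the energy is 44.0 kcal/mol, with C8-C9 at 2.51 Å (bond order 0.38), C3-C7 at 1.63 Å (0.77). The point at 50% of that stretch is not the path's end: its energy stands 22.8 kcal/mol above the minimum at the product end of the path. The calculation assigns the step a 21.2 kcal/mol reaction energy in electronic energy between the minima at the two ends of the path at B3LYP-D3(BJ)/def2-SVP in the gas phase.

Where, then, does the transition state lie on this path? The transition state comes at 57% of the stretch of the path in which the bonds change. Judged by how far the bond changes have come, the transition state is central.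

How high does it stand? In the calculation the climb comes out as a barrier in electronic energy above the minimum at the reactant end of the path at B3LYP-D3(BJ)/def2-SVP in the gas phase that comes to 44.3 kcal/mol. Beside it stands a barrier in electronic energy above the minimum at the reactant end of the path at ωB97M-V/def2-TZVP//B3LYP-D3(BJ)/def2-SVP in the gas phase that comes to 50.0 kcal/mol.

That leaves the question of sequence. Do the two ring bonds move in a single stage, or in separate stages? Along the path the bonds change in one stage. Within that stage, do they move as a pair, or does one of them go ahead? Along the path C8-C9 changes before C3-C7.

A sceptic will want a mark on the path for each bond. C8-C9 reaches half of its change at 41% of the stretch of the path in which the bonds change. C3-C7 reaches half of its change at 67% of that stretch.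

And how do the two stand against each other at the transition state itself? C8-C9 is further along than C3-C7 at the transition state.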